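Student: a paper quotes one barrier for this rearrangement; how high is that barrier at other levels of theory?

Tutor: Let us begin with the molecule, `CCC(=O)/[CH:8]=[CH:6]/[CH2:5][O:3][C:4](OC)=[CH2:7]`. The reacting atoms make a chain. C7 is a terminal methylene carbon, doubly bonded to C4. C4 carries a methoxy group and the oxygen O3. O3 is bonded to the methylene carbon C5, which is attached to C6, and C6 is doubly bonded to C8. Next to C8 sits a ketone carbonyl that bears an ethyl group.

Now compare this with the product, `CCC(=O)[C@@H:8]([CH2:7][C:4](OC)=[O:3])[CH:6]=[CH2:5]`. C7-C8 forms, which joins the two ends of the chain. O3-C5 breaks. C4-O3 rises to a double bond, so that C4 becomes the carbonyl carbon of a methyl ester. C5-C6 rises to a double bond and turns into a vinyl group. C7-C4 drops to a single bond, and C6-C8 drops to a single bond. C8 ends up with four different neighbours: a stereocentre, holding the ketone, the vinyl group and the new methylene arm.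

At the saddle point the reacting atoms form a ring of six atoms, in a chair shape, with the ketone carbonyl s-cis to the reacting C6-C8 double bond. That saddle point and the minima on both sides of it were optimised at B3LYP-D3(BJ)/def2-SVP; each of the other levels is a single point on those structures.

What does leaving the geometry's own level do to the barrier? Which way does each change go, and by how much? A convention is needed before any energy: energies are given in electronic energy at B3LYP-D3(BJ)/def2-SVP in the gas phase, unless something else is named, and a barrier is counted from the reactant at its lowest located minimum.

Let us take the shifts one level after another, starting with the same basis set. In the calculation, going from B3LYP-D3(BJ)/def2-SVP to B3LYP/def2-SVP//B3LYP-D3(BJ)/def2-SVP, in electronic energy in the gas phase, raises the barrier, counted from the reactant at its lowest located minimum, by 4.4 kcal/mol. With the second basis set, going from B3LYP-D3(BJ)/def2-SVP to B3LYP-D3(BJ)/def2-TZVP//B3LYP-D3(BJ)/def2-SVP, in electronic energy in the gas phase, lowers the barrier, counted from the reactant at its lowest located minimum, by 1.2 kcal/mol. Next, going from B3LYP-D3(BJ)/def2-SVP to M06-2X/6-31G(d)//B3LYP-D3(BJ)/def2-SVP, in electronic energy in the gas phase, raises the barrier, counted from the reactant at its lowest located minimum, by 5.6 kcal/mol. Then come the two remaining levels. For one of them, going from B3LYP-D3(BJ)/def2-SVP to ωB97M-V/def2-TZVP//B3LYP-D3(BJ)/def2-SVP, in electronic energy in the gas phase, raises the barrier, counted from the reactant at its lowest located minimum, by 5.5 kcal/mol. For the other, going from B3LYP-D3(BJ)/def2-SVP to ωB97X-D/6-311+G(d,p)//B3LYP-D3(BJ)/def2-SVP, in electronic energy in the gas phase, raises the barrier, counted from the reactant at its lowest located minimum, by 4.4 kcal/mol.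

With the shifts in hand, how high is the barrier itself in each case? Computed throughout for this one saddle point, the barrier in electronic energy above the reactant at its lowest located minimum in the gas phase, always with the saddle point and the minima on both sides as optimised at B3LYP-D3(BJ)/def2-SVP, comes to 19.6 kcal/mol at B3LYP-D3(BJ)/def2-SVP, 24.1 kcal/mol at B3LYP/def2-SVP, 18.5 kcal/mol at B3LYP-D3(BJ)/def2-TZVP, 25.2 kcal/mol at M06-2X/6-31G(d), 25.1 kcal/mol at ωB97M-V/def2-TZVP and 24.0 kcal/mol at ωB97X-D/6-311+G(d,p).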